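Two bonds to hydrogen have to change in `c1coc([CH2:8]/[CH:2]=[CH:10]\[CH:7]=[CH:1]/[CH:5]=[CH2:4])n1>>c1coc(/[CH:8]=[CH:2]/[CH:10]=[CH:7]\[CH:1]=[CH:5]/[CH3:4])n1`: H8-C4 has to be made and H8-C8 has to be broken. As drawn, from left to right, this step is a [1,7]-sigmatropic hydrogen shift. The reactant is an oxazole carrying an open chain of seven carbons. The oxazole is a five-membered ring of three carbons, one oxygen and one nitrogen, and the chain is attached at the ring carbon that lies between oxygen and nitrogen. The attached chain atom is C8, a saturated methylene carbon with two hydrogens, H8 among them; it carries the ring on one side and C2 on the other. From C2 the chain runs through three conjugated double bonds, C2-C10, C7-C1 and C5-C4, linked by the single bonds C10-C7 and C1-C5. C2-C10 and C7-C1 are drawn cis along the chain. C2, C10, C7, C1 and C5 each carry one hydrogen, and C4 is a terminal methylene carbon with two hydrogens. H8 passes from C8 to C4, the two ends of the chain. C8-C2, C10-C7 and C1-C5 each rise to a double bond, while C2-C10, C7-C1 and C5-C4 each drop to a single bond. The atoms and bonds of the oxazole ring stay as drawn in the reactant. In the product, C4 is a methyl carbon bearing the former H8 and its two original hydrogens, and C8 bears one hydrogen, the oxazole ring and a double bond to C2. The new double bond C8-C2 is drawn trans, and C10-C7 and C1-C5 are drawn cis. Gas phase, electronic energies, barriers from the reactant at its lowest located minimum; the geometries come from B3LYP-D3(BJ)/def2-SVP. The barrier of this step: 17.1 kcal/mol at B3LYP-D3(BJ)/def2-SVP; 19.2 kcal/mol at B3LYP-D3(BJ)/def2-TZVP; the move, +2.1 kcal/mol. That move has a median of +2.1 kcal/mol in its class (151 steps computed alike) and runs from +1.8 kcal/mol to +2.7 kcal/mol in eight of ten: this step lies inside that span. The barrier at B3LYP-D3(BJ)/def2-SVP with the class's median added came within 0.6 kcal/mol of the barrier at B3LYP-D3(BJ)/def2-TZVP in eight of ten or more of these steps: allow for as much on a next step of the class. On this step itself 17.1 kcal/mol with the median added gives 19.2 kcal/mol, 0.0 kcal/mol from the 19.2 kcal/mol at B3LYP-D3(BJ)/def2-TZVP: within that allowance.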